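`[H]/N=[C:1](/C[N:6]=[O:7])[NH:4]N`

How much does the barrier of this step depend on the level of theory?

Start with the bonds. N4-N6 forms, C1-O7 forms, N4-C1 breaks, and N6-O7 drops to a single bond. The step as drawn is `[H]/N=[C:1](/C[N:6]=[O:7])[NH:4]N>>[H]/N=[C:1]1/C[N:6]([NH:4]N)[O:7]1`.

Read the left side atom by atom. N4 is bound to C1 and carries a further nitrogen, C1 and N6 are linked through a methylene carbon, and O7 is double-bonded to N6. On the right, N4 is bound to N6 and O7 to C1. C1, the methylene carbon, N6 and O7 now make a four-membered ring. The reacting atoms are N4, N6, O7 and C1, and at the saddle point they form a ring of four atoms.

The saddle point and the minima on both sides were optimised at B3LYP-D3(BJ)/def2-SVP, and every other level here is a single point on those geometries. Two things are open. How high is the saddle point above the reactant end? And how far does that number differ from level to level?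

Barriers are counted from the minimum at the reactant end of the path; unless something else is named they are given in electronic energy, in the gas phase, at B3LYP-D3(BJ)/def2-SVP. The calculation finds a barrier of 68.6 kcal/mol in electronic energy above the minimum at the reactant end of the path at B3LYP-D3(BJ)/def2-SVP in the gas phase. The product end comes with a reaction energy in electronic energy between the minima at the two ends of the path at B3LYP-D3(BJ)/def2-SVP in the gas phase that comes to 8.8 kcal/mol.

Now the other levels. Take B3LYP/def2-SVP first, the same basis set with the dispersion term left out. Its single point gives a barrier of 69.1 kcal/mol in electronic energy above the minimum at the reactant end of the path at B3LYP/def2-SVP//B3LYP-D3(BJ)/def2-SVP in the gas phase. For the product end there is a reaction energy in electronic energy between the minima at the two ends of the path at B3LYP/def2-SVP//B3LYP-D3(BJ)/def2-SVP in the gas phase that comes to 8.0 kcal/mol. At B3LYP-D3(BJ)/def2-SVP, in electronic energy, the D3(BJ) dispersion term moves the barrier, counted from the minimum at the reactant end of the path, by 0.6 kcal/mol, which counts as about the same.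

From here on, the basis set differs from the one used so far. The next single point gives a barrier of 71.2 kcal/mol in electronic energy above the minimum at the reactant end of the path at M06-2X/def2-TZVP//B3LYP-D3(BJ)/def2-SVP in the gas phase. For the product end there is a reaction energy in electronic energy between the minima at the two ends of the path at M06-2X/def2-TZVP//B3LYP-D3(BJ)/def2-SVP in the gas phase that comes to 10.7 kcal/mol. In electronic energy in the gas phase, the change from B3LYP-D3(BJ)/def2-SVP to M06-2X/def2-TZVP//B3LYP-D3(BJ)/def2-SVP raises the barrier, counted from the minimum at the reactant end of the path, by 2.7 kcal/mol.

The last single point gives a barrier of 68.7 kcal/mol in electronic energy above the minimum at the reactant end of the path at ωB97M-V/def2-TZVP//B3LYP-D3(BJ)/def2-SVP in the gas phase. The product end comes with a reaction energy in electronic energy between the minima at the two ends of the path at ωB97M-V/def2-TZVP//B3LYP-D3(BJ)/def2-SVP in the gas phase that comes to 9.2 kcal/mol. In electronic energy in the gas phase, the change from B3LYP-D3(BJ)/def2-SVP to ωB97M-V/def2-TZVP//B3LYP-D3(BJ)/def2-SVP moves the barrier, counted from the minimum at the reactant end of the path, by 0.1 kcal/mol, which counts as about the same.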